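`FC(F)(F)S[C:6]([O:9][CH2:1][CH:5]=[CH2:2])=[S:3]`

S3-C2 has to form and O9-C1 has to break. Those two go on my list straight away. Now I write the step out in full: `FC(F)(F)S[C:6]([O:9][CH2:1][CH:5]=[CH2:2])=[S:3]>>FC(F)(F)S[C:6](=[O:9])[S:3][CH2:2][CH:5]=[CH2:1]`. The step drawn here, read from left to right, is a concerted [3,3] rearrangement of an O-allylic thiono compound to the S-allylic thiolo compound.

I read the left side atom by atom. C1 is a methylene carbon, bonded to O9 and to C5. C5 carries a double bond to C2, and C2 is a terminal methylene. O9 is bonded to C6. C6 carries a double bond to S3 and also holds a second sulfur, the one that bears the trifluoromethyl group. That sulfur and its trifluoromethyl group look the same on both sides of the arrow, so I set them aside.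

Now the right side. S3 is bonded to C2. C1 is now a terminal methylene, joined by a double bond to C5. C6 carries a double bond to O9. The drawing shows further changes, and I write them down one at a time. C6-O9 rises to a double bond. S3-C6 drops to a single bond. C1-C5 rises to a double bond. C5-C2 drops to a single bond.

I fix my terms now. The setting, unless another is named: electronic energy, B3LYP-D3(BJ)/def2-SVP, the gas phase; a barrier is measured from the minimum at the reactant end of the path. Charges are IAO charges and bond orders are Wiberg bond orders in the IAO basis.

Where does the transition state lie? The transition state is reached at 30% of the stretch of the path in which the bonds change. There I look at S3-C2 and O9-C1: the point at 30% of the stretch of the path in which the bonds change has an electronic energy at B3LYP-D3(BJ)/def2-SVP in the gas phase of 22.1 kcal/mol above the minimum at the reactant end of the path, with 2.71 Å for S3-C2 (bond order 0.24), 1.90 Å for O9-C1 (0.42). The climb to the transition state has a barrier above the minimum at the reactant end of the path, in electronic energy at B3LYP-D3(BJ)/def2-SVP in the gas phase that comes to 22.1 kcal/mol. Beside it stands a barrier above the minimum at the reactant end of the path, in electronic energy at ωB97M-V/def2-TZVP//B3LYP-D3(BJ)/def2-SVP in the gas phase that comes to 27.1 kcal/mol. In the calculation, S3, C6, O9, C1, C5 and C2 form a ring of six atoms at the transition state, in a chair.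

How far have S3-C2 and O9-C1 changed at the transition state? At the transition state the two forming and breaking bonds stand, on average, at 38% of their change in bond order; under 40% counts as early and over 60% as late, so it is early; the per cent of the stretch measures something else, the place on the way.

Do S3-C2 and O9-C1 change together or one after the other? Along the path S3-C2 lags behind O9-C1. I pin that down bond by bond: O9-C1 is half changed at 29% of the stretch of the path in which the bonds change, and S3-C2 is half changed at 52% of that stretch.

I go on along the path and keep my eyes on S3-C2 and O9-C1. The point at 99% of the stretch of the path in which the bonds change has an electronic energy at B3LYP-D3(BJ)/def2-SVP in the gas phase of 1.1 kcal/mol below the minimum at the reactant end of the path, with 1.95 Å for S3-C2 (bond order 0.89), 2.63 Å for O9-C1 (0.02). The path goes on beyond the point at 99% of that stretch: the energy there is still 8.9 kcal/mol above the minimum at the product end of the path. The step carries a -10.0 kcal/mol reaction energy between the minima at the two ends of the path, in electronic energy at B3LYP-D3(BJ)/def2-SVP in the gas phase.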